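`CC(C)(C)[N:1]=[N+:3]=[N-:7].NC(=O)[CH:2]=[CH2:5]`

The bonds change within a ring of five atoms: N1, N3 and N7 of the azide `CC(C)(C)[N:1]=[N+:3]=[N-:7]` and C2 and C5 of the acrylamide `NC(=O)[CH:2]=[CH2:5]`. Read from the drawn structures, N1-C5 forms and N7-C2 forms, and C5-C2 and N1-N3 each drop to a single bond. N1 carries the tert-butyl group and joins the methylene end C5. N7, the terminal nitrogen, joins C2, the carbon that bears the amide group. The product `CC(C)(C)[N:1]1[N:3]=[N:7][C@H:2](C(N)=O)[CH2:5]1` holds all five atoms in one ring.

How high is the saddle point of this ring closure, and how does the answer depend on the kind of energy in which it is quoted? A convention is needed at this point: energies are given in electronic energy at ωB97M-V/def2-TZVP//B3LYP-D3(BJ)/def2-SVP in the gas phase, unless something else is named, and a barrier is counted from the separated molecules. On that footing the calculation finds a 13.9 kcal/mol barrier in electronic energy above the separated molecules at ωB97M-V/def2-TZVP//B3LYP-D3(BJ)/def2-SVP in the gas phase.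

Zero-point energy is the vibrational energy that a molecule keeps even in its lowest vibrational state. With it included, going from electronic energy to electronic energy with zero-point energy at B3LYP-D3(BJ)/def2-SVP in the gas phase raises the barrier, counted from the separated molecules, by 1.6 kcal/mol. The corresponding value is a 15.5 kcal/mol barrier in electronic energy with zero-point energy above the separated molecules at ωB97M-V/def2-TZVP//B3LYP-D3(BJ)/def2-SVP in the gas phase.

The thermal terms come next. For the enthalpy, going from electronic energy to enthalpy at B3LYP-D3(BJ)/def2-SVP in the gas phase moves the barrier, counted from the separated molecules, by 0.8 kcal/mol, which counts as about the same. The saddle point then stands as a 14.7 kcal/mol barrier in enthalpy above the separated molecules at ωB97M-V/def2-TZVP//B3LYP-D3(BJ)/def2-SVP in the gas phase.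

What happens on passing to the free energy, for a step that joins two molecules into one? Here going from electronic energy to free energy (harmonic, 1 atm) at B3LYP-D3(BJ)/def2-SVP in the gas phase raises the barrier, counted from the separated molecules, by 14.9 kcal/mol. The computed result is a 28.8 kcal/mol barrier in free energy (harmonic, 1 atm) above the separated molecules at ωB97M-V/def2-TZVP//B3LYP-D3(BJ)/def2-SVP in the gas phase.

Two further choices remain within the free energy itself. One is the treatment of the low vibrational modes, for which the same saddle point yields a 29.4 kcal/mol barrier in free energy (low modes after Grimme, 1 atm) above the separated molecules at ωB97M-V/def2-TZVP//B3LYP-D3(BJ)/def2-SVP in the gas phase. The other is the standard state. With the harmonic treatment kept, the alternative standard state leads to a 26.9 kcal/mol barrier in free energy (harmonic, 1 M) above the separated molecules at ωB97M-V/def2-TZVP//B3LYP-D3(BJ)/def2-SVP in the gas phase. With both choices changed, the stationary points are unaltered, and the calculation returns a 27.5 kcal/mol barrier in free energy (low modes after Grimme, 1 M) above the separated molecules at ωB97M-V/def2-TZVP//B3LYP-D3(BJ)/def2-SVP in the gas phase.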